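The forecaster thought of a retro-ene reaction on seeing the structures. The starting material is `CC(CO)OC(=O)NN`, written with atom labels as `C[CH:3](O[C:6](NN)=[O:2])[CH2:4][OH:8]`. The drawing shows a primary alcohol, O8 with its hydrogen H8, on the methylene carbon C4. C4 is bonded to C3, which carries a methyl group and the ester oxygen. That oxygen leads on to the carbonyl carbon C6, whose double-bonded oxygen is O2 and whose remaining substituent is the hydrazino group. The products are `C[CH:3]1O[C:6]1([OH:2])NN` and `[CH2:4]=[O:8]`. To get there, O8-H8 breaks and O2-H8 forms, so H8 moves from one oxygen to the other. C3-C4 breaks, which sets C4 and O8 free as formaldehyde. C3-C6 forms, and with the ester oxygen this closes a three-membered ring. The reacting atoms make up a ring of six at the transition state.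

The forecaster reasoned that the bond replacing the lost carbon-carbon bond would sit inside a small ring, and that C6 would end up carrying a hydroxyl group, the ring oxygen and the hydrazino nitrogen all at once. It judged such a product to be a high-energy species and expected the saddle point to lie toward the product side for that reason. The forecaster thought the neighbouring groups would offer little help. The methyl group on C3 was expected to give only weak support as C3-C4 stretches. The hydrazino group should, in the forecaster's view, make C6 a poorer target for attack by C3. Without any conjugative push, the forecaster expected a very large barrier. For the hydrogen, the forecaster pictured a roughly symmetric hand-over between the two oxygens, and it expected H8 to be slightly past the midpoint, so that O2-H8 would be a little shorter than O8-H8.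

Now to the geometry of the saddle point. The calculation gives lengths of 1.82 Å for C3-C6 and 1.03 Å for O2-H8 and 2.22 Å for C3-C4 and 1.49 Å for O8-H8 at the transition state. For reference on the breaking side, it gives an O8-H8 distance of 0.97 Å at the reactant end of the path and a C3-C4 distance of 1.53 Å. On the forming side, it gives an O2-H8 distance of 0.97 Å at the product end of the path and a C3-C6 distance of 1.49 Å.

How far has each bond gone? A word on terms is needed here: by bond order is meant the Wiberg bond order in the IAO basis, by charge the IAO charge, at B3LYP-D3(BJ)/def2-SVP. For the hydrogen transfer, O8-H8 has covered 83% of the way to its product bond order at the transition state, and O2-H8 has covered 81% of the way to its product bond order. For the carbon skeleton, C3-C4 has covered 65% of the way to its product bond order, and C3-C6 has covered 48% of the way to its product bond order. Over all of them, the four forming and breaking bonds have made 69% of their change in bond order on average. On the sequence, along the path O8-H8 changes before C3-C6, and the path has a single stage. The saddle point has a single imaginary frequency of 496i cm-1.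

What remains is the height of the climb. On the convention: barriers are counted from the minimum at the reactant end of the path; unless something else is named they are given in electronic energy, in the gas phase, at ωB97M-V/def2-TZVP//B3LYP-D3(BJ)/def2-SVP. The calculation gives an 81.9 kcal/mol barrier in electronic energy above the minimum at the reactant end of the path at ωB97M-V/def2-TZVP//B3LYP-D3(BJ)/def2-SVP in the gas phase. For the balance between the two ends it gives a reaction energy of 59.4 kcal/mol in electronic energy between the minima at the two ends of the path at ωB97M-V/def2-TZVP//B3LYP-D3(BJ)/def2-SVP in the gas phase.

That leaves the verdicts, item by item. On the barrier: the blind forecast of 62.0 kcal/mol for the barrier in electronic energy above the minimum at the reactant end of the path at ωB97M-V/def2-TZVP//B3LYP-D3(BJ)/def2-SVP in the gas phase came out 19.9 kcal/mol too low. On the position of the saddle point: the blind forecast that the transition state would be late holds: the saddle point is late. On the new bond to hydrogen: the blind forecast of 1.18 Å for O2-H8 at the transition state came out 0.15 Å too long, which counts as a hit. On the old bond to hydrogen: the forecast of 1.25 Å for O8-H8 came out 0.24 Å too short.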